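I start where the forecaster started, with the drawn step: `[N-:5]=[N+:3]=[O:4].Clc1ccc(C[C:8]#[CH:9])cc1>>Clc1ccc(C[c:8]2[n:5][n:3][o:4][cH:9]2)cc1`. As drawn, from left to right, this step is a 1,3-dipolar cycloaddition of nitrous oxide to an alkyne. The forecaster thought at once that this dipole would be weak and unreactive. Partner A is `[N-:5]=[N+:3]=[O:4]`, which bears N3, O4 and N5, and partner B is `[CH:9]#[C:8]Cc1ccc(Cl)cc1`, which bears C8 and C9.

I read the atoms before going on. N3 stands in the middle of partner A, with N5 at one end and O4 at the other. C8 is the inner alkyne carbon and carries the methylene link to the chlorophenyl ring. C9 is the terminal alkyne carbon and carries its hydrogen. Two bonds form: N5-C8 and O4-C9. The product ring has five members: C8, N5, N3, O4 and C9. That much is fixed by the drawing.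

Now the barrier, as the forecaster saw it. The forecaster reasoned that the frontier orbitals of partner A would lie low and match an unactivated alkyne poorly. It reasoned that the substituent on C8 would do almost nothing, with the methylene insulating the chlorophenyl ring. The forecaster concluded that nothing in partner B should ease the reaction, and that the barrier should be high.

Next, the two new bonds. The forecaster reasoned, probably mistakenly, that N5 would carry the nucleophilic lobe, which in nitrous oxide is usually placed on the oxygen. It expected C8 to be the better partner for N5, since C8 should be slightly poorer in electrons. N5-C8 should then be the more advanced bond. On the same probably mistaken premise, the oxygen end should be less nucleophilic and should bond to the terminal carbon C9. O4-C9 should therefore stay the longer contact.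

Last, the look of the transition state. The forecaster judged that the product would be only modestly stabilised against the bonds being spent. It concluded that the transition state should be central, neither very early nor very late.

I set that down and turn to the calculation. One convention comes first: energies are given in electronic energy at ωB97M-V/def2-TZVP//B3LYP-D3(BJ)/def2-SVP in the gas phase and a barrier is counted from the separated molecules, unless something else is named. How high is the climb? The calculation gives a 28.9 kcal/mol barrier at ωB97M-V/def2-TZVP//B3LYP-D3(BJ)/def2-SVP in the gas phase, in electronic energy, above the separated molecules. The blind forecast of 30.0 kcal/mol for the barrier in electronic energy above the separated molecules at ωB97M-V/def2-TZVP//B3LYP-D3(BJ)/def2-SVP in the gas phase was 1.1 kcal/mol too high, which counts as a hit. For the whole step I write down a reaction energy of -45.8 kcal/mol at ωB97M-V/def2-TZVP//B3LYP-D3(BJ)/def2-SVP in the gas phase, in electronic energy, between the separate, relaxed molecules of the two sides.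

Then the orbitals of the separated partners. In partner B I find the HOMO of partner B at -6.7 eV at B3LYP-D3(BJ)/def2-SVP, and in partner A the LUMO of partner A at -0.5 eV at B3LYP-D3(BJ)/def2-SVP. Which pair stands closer? The gap from the HOMO of partner A to the LUMO of partner B at B3LYP-D3(BJ)/def2-SVP, 8.7 eV, is larger than the gap from the HOMO of partner B to the LUMO of partner A at B3LYP-D3(BJ)/def2-SVP, 6.1 eV.

Now the saddle point itself, one contact at a time. The contact between oxygen and the terminal carbon comes out as an O4-C9 distance of 2.12 Å at the transition state. The forecast of 2.38 Å for O4-C9 was 0.26 Å too long. On the nitrogen side the optimised structure has an N5-C8 distance of 2.05 Å. As to that contact, the forecast of 2.05 Å for N5-C8 was exactly right, which counts as a hit. For scale I take the closed ring, with an O4-C9 distance of 1.33 Å at the product end of the path and an N5-C8 distance of 1.38 Å.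

Lengths alone leave one question open. How far have the bonds come? I fix the terms: by bond order is meant the Wiberg bond order in the IAO basis, by charge the IAO charge, at B3LYP-D3(BJ)/def2-SVP. The two new contacts carry a bond order of 0.30 for O4-C9 at the transition state and a bond order of 0.36 for N5-C8. The bonds already present in the partners show a bond order of 1.43 for O4-N3, a bond order of 2.13 for N3-N5 and a bond order of 2.48 for C9-C8. On the terminal carbon I set C9 with a charge of -0.23 e at the reactant end of the path beside C9 with a charge of -0.17 e at the transition state. Along the path the bonds change in one stage, and the calculation puts a synchronicity of 0.91 at the transition state on that path. O4-C9 stands at 25% of its change in bond order at the transition state, and N5-C8 stands at 30% of its change in bond order. On average the two forming bonds stand at 27% of their change in bond order. The blind forecast that the transition state would be central does not hold: this is an early transition state.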